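Name the bonds that have to be made and broken, by their atom labels, as you read this step: `CC(C)[C:2]1=[CH:1][CH2:8][N:9]=[N:4][C@H:6]1C>>CC(C)/[C:2]([CH:1]=[CH2:8])=[CH:6]/C.[N:9]#[N:4]`. As drawn, from left to right, this step is a retro-Diels-Alder loss of dinitrogen from a 3,6-dihydropyridazine to a diene. Start with the two bonds that break, C8-N9 and C6-N4. Each joins a ring carbon to a nitrogen. And what is made? You will find no pair of atoms that stood apart in the reactant and ends up bonded, so the remaining four changes are changes of order between neighbours. C8-C1 rises to a double bond. C2-C6 rises to a double bond. C1-C2 drops to a single bond. N4-N9 rises to a triple bond. Count them: six changes, and the ring has six bonds, so every ring bond changes.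

Now look at the reactant itself, `CC(C)[C:2]1=[CH:1][CH2:8][N:9]=[N:4][C@H:6]1C`. Walk round its six-membered ring and you meet C2, C1, C8, N9, N4 and C6, with C6 joined back to C2. Its two double bonds are C1-C2 and N4-N9. What sits at the reacting atoms? C2 carries the isopropyl group and no hydrogen. C1 carries one hydrogen, and C8 is a methylene carbon with two. C6 carries one hydrogen and a methyl group, and it is the one stereocentre as drawn. N9 and N4 carry nothing beyond their ring bonds. Does any hydrogen change its atom? No: each stays on the carbon that bears it in the reactant.

What is new in `[CH2:8]=[CH:1]/[C:2](=[CH:6]\C)C(C)C`? An open chain stands in place of the ring, with C8 as a methylene end, and the C2-C6 double bond has a drawn configuration in place of the stereocentre at C6. The second product, `[N:9]#[N:4]`, consists of N4 and N9 alone.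

B3LYP-D3(BJ)/def2-SVP, gas phase, for energies, geometries and harmonic frequencies alike; in this class one molecule passes through the saddle point, and both barriers count from the reactant at its lowest located minimum. Added here is the change in zero-point energy, the energy that a molecule's vibrations keep even at absolute zero. In electronic energy 13.1 kcal/mol, with zero-point energy 10.8 kcal/mol: this reaction's correction comes to -2.3 kcal/mol. 337 reactions of the class are counted: their median correction is -1.8 kcal/mol, and four of five run from -2.0 kcal/mol to -1.6 kcal/mol. What to try on a further reaction of the class: take off 1.8 kcal/mol, allow a margin of 0.2 kcal/mol; at least four cases in five stayed inside that. Here: 11.3 kcal/mol with the median correction, 10.8 kcal/mol by the calculation: 0.5 kcal/mol apart, outside the margin.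

How often such an estimate holds was counted on some computed cases of the class; for further cases it may hold less often.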